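`c1ccc([C:8]#[N+:5][S-:9])cc1.c1ccc(C[C:1]#[CH:7])nc1>>c1ccc(-[c:8]2[n:5][s:9][cH:7][c:1]2Cc2ccccn2)cc1`

`c1ccc([C:8]#[N+:5][S-:9])cc1.COC(=O)CC[C:1]#[CH:7]>>COC(=O)CC[c:1]1[c:8](-c2ccccc2)[n:5][s:9][cH:7]1`

Taken from left to right as drawn, each of the two reactions is a 1,3-dipolar cycloaddition of a nitrile sulfide to an alkyne.

Same in the 2-pyridyl member and the (methoxycarbonyl)methyl member: the left-hand side holds the nitrile sulfide, with a phenyl ring on C8, C8 bonded to N5 and N5 to S9, a formal plus charge on N5 and a formal minus charge on S9. Beside it stands a terminal alkyne, where C7 carries the hydrogen and C1 carries a methylene carbon. The right-hand side of each reaction is one neutral molecule built on a five-membered ring, running C8, N5, S9, C7, C1 and back to C8.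

Two bonds form: C8-C1 and S9-C7. Neither is on the left-hand side. Gone are the triple bonds of C8-N5 and C1-C7; each of these atom pairs stays linked as a ring bond, so no atoms part company.

The changed group hangs on the methylene carbon attached to C1. In the 2-pyridyl member it is a pyridine ring, joined through the carbon beside its ring nitrogen. In the (methoxycarbonyl)methyl member it is a second methylene carbon carrying the methyl ester. On both sides of both reactions that methylene carbon stands between the group and C1, on the alkyne at the left and on the ring at the right, so the group sits on no atom whose bonds change but on a neighbour of one.

Neither the kind of energy nor the medium changes: each number is an electronic reaction energy in the gas phase; one definition serves both members: right-hand side less left-hand side, taken between the separate, relaxed molecules of the two sides; which member has the lower, that is the more negative, reaction energy is said only for differences above 1.0 kcal/mol; the same structures, those optimised at B3LYP-D3(BJ)/def2-SVP, are used at both levels.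

The 2-pyridyl member's reaction energy at B3LYP/def2-SVP amounts to -66.6 kcal/mol, the (methoxycarbonyl)methyl member's to -64.7 kcal/mol, so that the 2-pyridyl member lies 1.9 kcal/mol lower.

Taken at B3LYP-D3(BJ)/def2-SVP, the reaction energy is -79.0 kcal/mol in the 2-pyridyl member's case and -78.6 kcal/mol in the (methoxycarbonyl)methyl member's: a difference of 0.4 kcal/mol, too close to call.

Subtracting the 2-pyridyl member's reaction energy from the (methoxycarbonyl)methyl member's gives the energy of a formal exchange: the (methoxycarbonyl)methyl member's reaction forwards, the 2-pyridyl member's backwards.

On going from B3LYP/def2-SVP to B3LYP-D3(BJ)/def2-SVP the reaction energy of the 2-pyridyl member shifts by -12.4 kcal/mol, the one of the (methoxycarbonyl)methyl member by -13.9 kcal/mol; the difference between the two changes by 1.5 kcal/mol, from +1.9 kcal/mol to +0.4 kcal/mol.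

Within the class (434 counted pairs from 325 reactions), by size, reaction energies shift by 8.4 kcal/mol in the median and differences change by 0.3 kcal/mol; eight in ten differences change by no more than 0.9 kcal/mol; a lower member is named at B3LYP/def2-SVP in 262 pairs; at B3LYP-D3(BJ)/def2-SVP that member stays lower in 212, gives way in none, and the call is too close in 50; the pairs counted for the class include this pair.

For one more pair from the class, the difference at B3LYP/def2-SVP is kept as the estimate at B3LYP-D3(BJ)/def2-SVP, with 0.9 kcal/mol either way covering eight cases out of ten; the lower member stays the lower in 212 of 262 pairs that can be ranked; for a single reaction energy the median shift is 8.4 kcal/mol: at least twice a difference's 0.3 kcal/mol; whether either level is right in itself, these counts do not say.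

Held against that rule, this pair's difference changes by 1.5 kcal/mol, outside the rule's 0.9 kcal/mol; the 2-pyridyl member lies lower at B3LYP/def2-SVP, while at B3LYP-D3(BJ)/def2-SVP no lower member can be named.

How often such an estimate holds was counted on some computed cases of the class; for further cases it may hold less often.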